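Start with what sits on the reacting atoms. In `CC/[CH:5]=[N+:9](/C)[O-:7]` C5 carries an ethyl group and one hydrogen, and N9 carries a methyl group and O7. In `CCC[CH:6]=[CH2:1]` C6 carries a propyl group, while C1 is a methylene end with no group on it. The step as drawn is `CC/[CH:5]=[N+:9](/C)[O-:7].CCC[CH:6]=[CH2:1]>>CCC[C@@H:6]1[O:7][N:9](C)[C@H:5](CC)[CH2:1]1`. The step drawn here, read from left to right, is a 1,3-dipolar cycloaddition of a nitrone to an alkene. Two bonds form, C5-C1 and O7-C6, and a five-membered ring closes through C1, C5, N9, O7 and C6. C5-N9 drops to a single bond, and C1-C6 drops to a single bond.

The forecaster reasoned that neither partner would be electronically activated with alkyl groups alone on them. It expected a fairly large frontier orbital gap, and that the barrier would not be a low one. The forecaster reasoned that two pi bonds would be traded for two new sigma bonds, one carbon-carbon and one carbon-oxygen. It expected the charge separation of the dipole to be neutralised as well. The forecaster thought the product would lie below the reactants, and it expected the new ring and the weak nitrogen-oxygen single bond to give some of that energy back.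

How high is the step? What follows is electronic energy at ωB97M-V/def2-TZVP on geometries from B3LYP-D3(BJ)/def2-SVP in the gas phase, with each barrier counted from the separated molecules, wherever nothing else is named. The saddle point of this path has a barrier that comes to 13.3 kcal/mol above the separated molecules, in electronic energy at ωB97M-V/def2-TZVP//B3LYP-D3(BJ)/def2-SVP in the gas phase. The blind forecast of 17.5 kcal/mol for the barrier in electronic energy above the separated molecules at ωB97M-V/def2-TZVP//B3LYP-D3(BJ)/def2-SVP in the gas phase was 4.2 kcal/mol too high.

The same saddle point can be quoted in other kinds of energy. With zero-point energy in the count, it carries a barrier that comes to 14.7 kcal/mol above the separated molecules, in electronic energy with zero-point energy at ωB97M-V/def2-TZVP//B3LYP-D3(BJ)/def2-SVP in the gas phase. Enthalpy gives a barrier that comes to 14.0 kcal/mol above the separated molecules, in enthalpy at ωB97M-V/def2-TZVP//B3LYP-D3(BJ)/def2-SVP in the gas phase. Passing to free energy, the calculation reports a barrier that comes to 27.6 kcal/mol above the separated molecules, in free energy (harmonic, 1 atm) at ωB97M-V/def2-TZVP//B3LYP-D3(BJ)/def2-SVP in the gas phase. Treating the low modes after Grimme yields a barrier that comes to 28.3 kcal/mol above the separated molecules, in free energy (low modes after Grimme, 1 atm) at ωB97M-V/def2-TZVP//B3LYP-D3(BJ)/def2-SVP in the gas phase. The standard state of a free energy is the agreed concentration of each dissolved species, or pressure of each gas, to which that free energy refers. Moving the harmonic free energy to the molar standard state gives a barrier that comes to 25.7 kcal/mol above the separated molecules, in free energy (harmonic, 1 M) at ωB97M-V/def2-TZVP//B3LYP-D3(BJ)/def2-SVP in the gas phase. With the low modes after Grimme, the molar figure is a barrier that comes to 26.4 kcal/mol above the separated molecules, in free energy (low modes after Grimme, 1 M) at ωB97M-V/def2-TZVP//B3LYP-D3(BJ)/def2-SVP in the gas phase.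

Every figure so far starts from the separated molecules. The count can also start from the complex that the two partners form at the reactant end of the path. From that minimum, the electronic count shows a barrier that comes to 17.8 kcal/mol above the complex of the two partners, in electronic energy at ωB97M-V/def2-TZVP//B3LYP-D3(BJ)/def2-SVP in the gas phase. The free-energy count at the molar standard state shows a barrier that comes to 22.1 kcal/mol above the complex of the two partners, in free energy (harmonic, 1 M) at ωB97M-V/def2-TZVP//B3LYP-D3(BJ)/def2-SVP in the gas phase.

Where does the step lead? The two sides show a reaction energy that comes to -33.6 kcal/mol between the separate, relaxed molecules of the two sides, in electronic energy at ωB97M-V/def2-TZVP//B3LYP-D3(BJ)/def2-SVP in the gas phase. The blind forecast of -29.0 kcal/mol for the reaction energy in electronic energy between the separate, relaxed molecules of the two sides at ωB97M-V/def2-TZVP//B3LYP-D3(BJ)/def2-SVP in the gas phase was 4.6 kcal/mol too high. The path shows a reaction energy that comes to -28.9 kcal/mol between the minima at the two ends of the path, in electronic energy at ωB97M-V/def2-TZVP//B3LYP-D3(BJ)/def2-SVP in the gas phase. The same minima show a reaction energy that comes to -23.8 kcal/mol between the minima at the two ends of the path, in electronic energy at B3LYP-D3(BJ)/def2-SVP in the gas phase.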